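Take the reaction as drawn, and read it group by group with me: `O=[S:5]1(=O)[CH2:7][C:8](c2cccc(Cl)c2)=[C:6](C(F)(F)F)[CH2:1]1>>O=[S:5]=O.FC(F)(F)[C:6]([C:8](c1cccc(Cl)c1)=[CH2:7])=[CH2:1]`. What sits on the reacting atoms? On C8 you find a phenyl ring with a chlorine at its meta position. On C6, the neighbour of C8, you find a trifluoromethyl group. C1 and C7 are methylene carbons: each carries two hydrogens. S5 bears two oxygens, each drawn with a double bond, and it is bonded to C1 and to C7.

Now the whole molecule. The reactant, `O=[S:5]1(=O)[CH2:7][C:8](c2cccc(Cl)c2)=[C:6](C(F)(F)F)[CH2:1]1`, is a five-membered ring of one sulfur and four carbons. Walk round it with me: S5, C7, C8, C6, C1, and back to S5. The one carbon-carbon double bond of the ring is C8-C6, so the chlorophenyl ring and the trifluoromethyl group stand on the two ends of that double bond. And which methylene is next to which group? C7 is bonded to the carbon with the chlorophenyl ring, and C1 to the carbon with the trifluoromethyl group.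

The step drawn here, read from left to right, is a cheletropic loss of sulfur dioxide from a 3-sulfolene to a diene.

What leaves? S5 leaves with its two oxygens, as `O=S=O`. What stays? The four carbons stay as a chain, C7, C8, C6, C1, and that chain is the diene `C=C(C(=C)C(F)(F)F)c1cccc(Cl)c1`.

Which bonds change, then? You can name them from the two sides of the arrow. C7-S5 breaks. C1-S5 breaks. Those are the two bonds that break, and as drawn this step forms none between atoms that were apart. The other changes lie inside the carbon chain. C7-C8 rises to a double bond. C6-C1 rises to a double bond. C8-C6 drops to a single bond.

Where do the groups end up? The chlorophenyl ring stays on C8 and the trifluoromethyl group stays on C6, and these two carbons are now the inner carbons of the diene, joined to each other. C7 and C1 are its two methylene ends. At the product end S5 holds only its two oxygens, and the chain carries one double bond at each of its ends.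

How far a bond has come means the share that it has made of its change in Wiberg bond order between the path's two ends; energies are electronic, at B3LYP-D3(BJ)/def2-SVP, in the gas phase, counted from the minimum at the reactant end of the path.

This step's barrier is 19.9 kcal/mol and its reaction energy +0.4 kcal/mol.

The saddle point has C7-S5 at 2.19 Å (bond order 0.41) and C1-S5 at 2.43 Å (bond order 0.29).

54%: so far, on the mean, the two breaking bonds have come at the saddle point; over 408 steps of the class, computed alike, the median is 54%, and the middle eight tenths run from 50% to 58%: this step lies inside that span.

Cut in two at their median reaction energy, +1.1 kcal/mol, these steps stand so: the half with the lower reaction energies has its saddle points at a median of 54%, the other half at 55%: within a point of each other: in this class the two halves do not part; this step is of the half with the lower reaction energies.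

Three classes, computed alike and ordered by their median reaction energies, each with that median and, behind it, the median of how far the bonds have come at its saddle points: 258 steps of the kind a 1,3-dipolar cycloaddition of an azomethine ylide to an alkene: -43.0 kcal/mol, 27%; 299 steps of the kind a 1,3-dipolar cycloaddition of a sulfine (a thiocarbonyl oxide) to an alkene: -30.6 kcal/mol, 37%; this step's own class, 408 steps: +1.1 kcal/mol, 54%.

Eight of ten or more of the steps of this step's class keep within 4 points of its median; allow for as much on a next step of the class. Oxidised sulfur needs a larger basis than def2-SVP. With the geometries unchanged, a better level, ωB97M-V/def2-TZVP, gives this step a barrier of 34.2 kcal/mol and a reaction energy of +12.2 kcal/mol. At ωB97M-V/def2-TZVP the median reaction energy for this step's class would be about +14 kcal/mol in place of +1.1 kcal/mol. At ωB97M-V/def2-TZVP the median reaction energy for the 1,3-dipolar cycloaddition of an azomethine ylide to an alkene would be about -52 kcal/mol in place of -43.0 kcal/mol. At ωB97M-V/def2-TZVP the median reaction energy for the 1,3-dipolar cycloaddition of a sulfine to an alkene would be about -27 kcal/mol in place of -30.6 kcal/mol.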